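`CC(=O)/[CH:4]=[N+:7](/C)[O-:8].FC(F)(F)C(F)(F)[CH:6]=[CH2:1]>>CC(=O)[C@H:4]1[N:7](C)[O:8][C@H:6](C(F)(F)C(F)(F)F)[CH2:1]1`

`CC(=O)/[CH:4]=[N+:7](/C)[O-:8].N#CC[CH:6]=[CH2:1]>>CC(=O)[C@@H:4]1[N:7](C)[O:8][C@@H:6](CC#N)[CH2:1]1`

Each of the two reactions drawn here, read from left to right, is a 1,3-dipolar cycloaddition of a nitrone to an alkene.

One change between the two drawings: the group on C6, which is pentafluoroethyl in the pentafluoroethyl member and cyanomethyl in the cyanomethyl member. The nitrone is the same molecule in both. Its C4 carries an acetyl group and one hydrogen and is double-bonded to N7; N7 carries a methyl group and O8, with a formal plus charge on N7 and a formal minus charge on O8. The alkene has a bare methylene end, C1, double-bonded to C6, and C6 carries one hydrogen and the varied group. In the pentafluoroethyl member, that group is joined to C6 through a carbon bearing two fluorines, with a trifluoromethyl group beyond it. In the cyanomethyl member, it is joined through a methylene carbon, with a cyano group beyond it.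

For both members, two bonds form: C4-C1 and O8-C6. C4-N7 drops to a single bond, C1-C6 drops to a single bond, and no bond breaks as drawn. The varied group sits directly on C6, the atom that takes the new bond to O8. Each product is a neutral five-membered ring, running C4, N7, O8, C6, C1 and back to C4, with the acetyl group on C4, the methyl group on N7 and the varied group on C6.

At 1.0 kcal/mol or less a gap counts as too close to call; no structure is optimised anew for the other kind of energy: geometries and harmonic frequencies are those of B3LYP-D3(BJ)/def2-SVP; both members' barriers are counted from the separated molecules; the level B3LYP-D3(BJ)/def2-SVP and the gas phase apply to every barrier here; a free energy here means 298.15 K and an ideal gas at 1 atm for every molecule; from two separated molecules a barrier in free energy also counts the free motion that is lost when the two move as one at the saddle point, which the electronic energy leaves out.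

In electronic energy the barrier is 6.1 kcal/mol for the pentafluoroethyl member and 7.2 kcal/mol for the cyanomethyl member; between the two lies a gap of 1.1 kcal/mol, the pentafluoroethyl member being the lower.

The barriers in free energy are 21.6 kcal/mol for the pentafluoroethyl member and 21.7 kcal/mol for the cyanomethyl member, a gap of 0.1 kcal/mol: too close to call.

Going from electronic energy to free energy, the barrier of the pentafluoroethyl member moves by +15.5 kcal/mol, that of the cyanomethyl member by +14.5 kcal/mol; the gap, the cyanomethyl member's barrier less the pentafluoroethyl member's, goes from +1.1 kcal/mol to +0.1 kcal/mol: a move of 1.0 kcal/mol.

Taking the counted pairs of the class together, 211 pairs of 286 reactions, a single barrier moves by a median of 14.6 kcal/mol, the gap of a pair by a median of 0.5 kcal/mol, signs left aside; eight of ten gaps stay within 0.8 kcal/mol; 136 of the pairs have a gap that is called in electronic energy: in free energy the order is kept in 116 of these, turned round in none and too close to call in 20; this pair is one of those counted.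

When a further pair of the class is taken up, carry the gap over from electronic energy to free energy unchanged and allow 0.8 kcal/mol, which covers eight cases of ten; the barriers themselves move at least twice as far: 14.6 kcal/mol in the median against 0.5 kcal/mol; none of these numbers says how accurate the harmonic treatment is.

Worked on this pair: a move of 1.0 kcal/mol, beyond the allowance of 0.8 kcal/mol; the pair's order, called in electronic energy, comes too close to call in free energy.

How often such an estimate holds was counted on some computed cases of the class; for further cases it may hold less often.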